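Which bonds change in the step `[CH:1](CN(c1n[nH]c([c:5]1)C(C)(C)C)C(=O)n1c2c(cc(Oc3ncnc4CNCc34)cc2)cc1)=[CH2:7]>>c12n[nH]c(C(C)(C)C)[c:5]2[CH2:7][CH:1]CN1C(=O)n1ccc2c1ccc(c2)Oc1ncnc2CNCc12`, and how high is its barrier?

C5 is a carbon of the pyrazole ring and carries the radical. One neighbour of C5 bears the tert-butyl group, and the other bears a nitrogen. That nitrogen carries a carbonyl group and the allyl group. In the allyl group, C1 is the inner alkene carbon and C7 is the terminal methylene end. One bond forms, C7-C5, and C7-C1 turns into a single bond. In the product the radical sits on C1. In kind, the step is a closure of a six-membered ring by an aryl radical at an allyl group.

The forecaster reasoned that this radical should be very reactive, with its unpaired electron in an orbital of high s-character. It expected a small intrinsic barrier for addition to a terminal alkene. The forecaster argued that the exterior angles of the five-membered ring would splay the tether and the radical orbital apart, and that the arm would have to stretch to reach C7. Freezing the allyl rotors was thought to add a further cost in free energy. The forecaster reasoned that a strongly exothermic step should have an early transition state with the forming bond still long. It judged that the tether would do little to this distance.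

The alkene of the reactant has C7-C1 at 1.32 Å at the start of the path. The calculation then gives C7-C5 of length 2.34 Å at the saddle point, with C7-C1 of length 1.34 Å in the transition state. As to the forming bond, the forecast of 2.26 Å for C7-C5 proved 0.08 Å too short. The new ring shows C7-C5 at 1.50 Å at the path's end, with C7-C1 at 1.49 Å at the path's product end.

For the energies, barriers count from the minimum at the start of the path, in gas-phase free energy (low modes treated after Grimme, at 298 K and 1 atm). Energies and structures were taken from a neural network potential, OrbMol v2. The step has a barrier of 4.5 kcal/mol. The blind forecast of 9.0 kcal/mol for the barrier lay 4.5 kcal/mol too high. For the overall step the calculation reports a -41.1 kcal/mol reaction energy between the minima at either end. The path started from one starting conformer. The potential was fitted to ωB97M-V in def2-TZVPD.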